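Let us start from the bonds that change, read off the drawing: `C[CH2:7][NH:1][C:6](O)(O)[OH:5]>>O[C:6](O)=[NH:1].C[CH2:7][OH:5]`. On the left we have one molecule, an ethyl group on a nitrogen that is bonded to a carbon bearing three hydroxyl groups. On the right stand ethanol and an imine carbon with two hydroxyl groups. C7-O5 forms, while C7-N1 breaks and C6-O5 breaks. For ethanol and its partner, where the path ends, the product molecules lie side by side in one complex.

Atom by atom, the IAO charge, at B3LYP-D3(BJ)/def2-SVP, in e at the reactant end of the path, then at the transition state, then at the product end: C7 -0.12, -0.03, -0.03; N1 -0.43, -0.69, -0.57; C6 0.65, 0.62, 0.52; O5 -0.54, -0.48, -0.51.

N1 is the nitrogen that joins the ethyl group to the carbon with the three hydroxyl groups, and at the transition state N1 is more negative than at the reactant end of the path, by 0.26 e, and than at the product end, by 0.12 e.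

Once more in the order reactant end of the path, transition state, product end, the bonds that change have these Wiberg orders (IAO basis, at B3LYP-D3(BJ)/def2-SVP): C7-O5 0.01, 0.39, 0.95; C7-N1 1.00, 0.38, 0.00; C6-O5 0.95, 0.72, 0.00; C6-N1 1.00, 1.23, 1.78.

C7 is the methylene carbon of the ethyl group, and O5 is the hydroxyl oxygen that ends up in ethanol. We draw these two with N1 and C6 as a ring of four atoms at the transition state. Within that ring, among the bonds that form or break the one furthest along at the transition state is C7-N1, which breaks, at 62% of its change in bond order; the one least far along is C6-O5, which breaks, at 25%. The synchronicity at the transition state is 0.76: it is counted only over the bonds that form or break (C7-O5, C7-N1 and C6-O5), not over those that only change their order, and 1 would mean that all of them have gone through the same share of their change in bond order. In the mode that belongs to the single imaginary frequency of 664i cm-1 at the transition state, C7-O5 has the largest share of the stretching of the three forming and breaking bonds: 54%.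

Two of the changing bonds end at the nitrogen. Reactant end of the path, transition state, product end: in that order, the sum of the Wiberg orders of the changing bonds that end at one atom: N1 (C7-N1 and C6-N1): 2.00, 1.61, 1.78, the transition state's the lowest of the three. Of every 100 labelled atoms, in the steps computed for this set as this one was, that have two or more changing bonds and are more negative at the transition state than at either end of the path, the sum of these bonds' orders is lowest at the transition state, by 0.10 or more against both ends, in 95, neither lowest nor highest by that much in 5, and highest in 0; N1 is one of the 95 with the lowest sum at the transition state.

For the passage of the ethyl group from nitrogen to oxygen, the calculation gives a barrier in electronic energy above the minimum at the reactant end of the path at ωB97M-V/def2-TZVP//B3LYP-D3(BJ)/def2-SVP in the gas phase that comes to 92.1 kcal/mol.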